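Start with what sits around the atoms that react. The tert-butyl member is `C[N-:2][N+:4]#[C:8]C(C)(C)C`, a chain of three atoms, C8, N4 and N2, with a methyl group on N2. As drawn, C8 and N4 share a triple bond, N4 carries a positive charge and N2 carries a negative one. The partner in all four cases is `[CH:6]#[C:7]Cl`: C7 bears the chlorine, C6 bears a hydrogen, and a triple bond joins them. Drawn out with labels, the change for this member is `CC(C)(C)[C:8]#[N+:4][N-:2]C.Cl[C:7]#[CH:6]>>CC(C)(C)[c:8]1[n:4][n:2](C)[c:7](Cl)[cH:6]1`.

Two bonds form in the same step, C8-C6 and N2-C7, and at the transition state the reacting atoms make a ring of five atoms. The product, `C[n:2]1[n:4][c:8](C(C)(C)C)[cH:6][c:7]1Cl`, is a five-membered ring with N2 and N4 side by side. The methyl group on N2 and the chlorine on C7 end up on neighbouring ring atoms, the tert-butyl group stays on C8 beside N4, and C6 keeps its hydrogen.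

All four members share this layout. The chloroalkyne and the methyl group on N2 stay the same throughout. What differs is the group on C8, which sits directly on an atom that takes a new bond and two bonds away from N2. Besides tert-butyl there are `C[N-][N+]#Cc1ccc(OC)cc1`, with a 4-methoxyphenyl group, `C[N-][N+]#Cc1ccc(F)cc1`, with a 4-fluorophenyl group, and `CCC#[N+][N-]C`, with an ethyl group.

As drawn, they fall into two pairs. In the tert-butyl and ethyl members, C8 is bonded to a saturated carbon. That carbon carries three methyl groups in tert-butyl, and one methyl group and two hydrogens in ethyl. In the 4-methoxyphenyl and 4-fluorophenyl members, C8 is bonded to a carbon of a benzene ring, and the methoxy group or the fluorine stands across the ring from that carbon.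

The forecaster reasoned that the ranking would rest on how the group on C8 alters the readiness of the three-atom unit to bend and to give electron density to the electron-poor chloroalkyne. The forecaster expected that both alkyl members would have low barriers, since an alkyl group would leave the unit unconjugated and little would be lost on bending. The forecaster judged that ethyl would be lowest, since it would offer no resistance to the approach of C6. It thought that tert-butyl would sit a little above ethyl, since its size would get in the way of the incoming partner.

The aryl groups should conjugate with the unit and lower its starting energy; breaking that conjugation as C8 bends should cost energy, so both aryl members should stand above the alkyl ones. The forecaster expected that the methoxy group would help the unit meet the chloroalkyne and partly offset that cost, whereas the fluorine would give no such help. The 4-fluorophenyl member should then have the highest barrier, with the 4-methoxyphenyl member second.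

Now for the climb itself. Barriers are counted from the complex of the two partners; unless something else is named they are given in electronic energy, in the gas phase, at ωB97M-V/def2-TZVP//B3LYP-D3(BJ)/def2-SVP. The blind forecast that the barriers would rise in the order the ethyl member, the tert-butyl member, the 4-methoxyphenyl member and the 4-fluorophenyl member stays open: the calculation does not settle it: in rising order of the barrier in electronic energy above the complex of the two partners at ωB97M-V/def2-TZVP//B3LYP-D3(BJ)/def2-SVP in the gas phase: the tert-butyl member, 9.1 kcal/mol, and the 4-methoxyphenyl member, 9.4 kcal/mol, and the ethyl member, 9.5 kcal/mol, and the 4-fluorophenyl member, 9.7 kcal/mol, about the same. In the calculation the barriers span a range of 0.6 kcal/mol between the lowest and the highest value of the barrier in electronic energy above the complex of the two partners at ωB97M-V/def2-TZVP//B3LYP-D3(BJ)/def2-SVP in the gas phase in the series.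

Once the ring is shut, where does each member end up? The calculation finds a reaction energy for the tert-butyl member of -116.1 kcal/mol in electronic energy between the minima at the two ends of the path at ωB97M-V/def2-TZVP//B3LYP-D3(BJ)/def2-SVP in the gas phase. Beside it stands a reaction energy for the 4-methoxyphenyl member of -116.1 kcal/mol in electronic energy between the minima at the two ends of the path at ωB97M-V/def2-TZVP//B3LYP-D3(BJ)/def2-SVP in the gas phase. The fluorine-bearing ring gives a reaction energy for the 4-fluorophenyl member of -117.2 kcal/mol in electronic energy between the minima at the two ends of the path at ωB97M-V/def2-TZVP//B3LYP-D3(BJ)/def2-SVP in the gas phase. The ethyl case comes to a reaction energy for the ethyl member of -116.2 kcal/mol in electronic energy between the minima at the two ends of the path at ωB97M-V/def2-TZVP//B3LYP-D3(BJ)/def2-SVP in the gas phase.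

How long are the two new bonds at the saddle point? The optimised structures have 2.44 Å for C8-C6 and 2.42 Å for N2-C7 at the transition state of the tert-butyl member and 2.43 Å for C8-C6 and 2.41 Å for N2-C7 at the transition state of the 4-methoxyphenyl member. Next to these stand 2.42 Å for C8-C6 and 2.42 Å for N2-C7 at the transition state of the 4-fluorophenyl member and 2.43 Å for C8-C6 and 2.42 Å for N2-C7 at the transition state of the ethyl member.

Bond orders come next, and bond orders are Wiberg bond orders in the IAO basis, at B3LYP-D3(BJ)/def2-SVP. On average the two forming bonds stand at 14% of their change in bond order at the transition state of the tert-butyl member, and on average the two forming bonds stand at 14% of their change in bond order at the transition state of the 4-methoxyphenyl member. On average the two forming bonds stand at 14% of their change in bond order at the transition state of the 4-fluorophenyl member, and on average the two forming bonds stand at 14% of their change in bond order at the transition state of the ethyl member.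

How evenly do the two bonds change? The computed structures carry a synchronicity of 0.99 at the transition state of the tert-butyl member and a synchronicity of 0.99 at the transition state of the 4-methoxyphenyl member. The other two carry a synchronicity of 0.98 at the transition state of the 4-fluorophenyl member and a synchronicity of 0.98 at the transition state of the ethyl member. At the transition state of the ethyl member, C8-C6 and N2-C7 are about equally far along, and C8-C6 and N2-C7 are about equally far along at the transition state of the 4-fluorophenyl member. On the position of the saddle point along the path, the transition state is early in all four members.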